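The forecaster could see the drawn molecules, the bonds that change, the level, the medium and the question. It could see no number of the calculation.

What stands on the page? The reaction as drawn is `C[SiH2:3][CH2:6][C@@H:9](c1cccc(F)c1)[F:8]>>C[SiH2:3][F:8].Fc1cccc([CH:9]=[CH2:6])c1`. In the reactant, Si3 carries a methyl group, two hydrogens and the methylene carbon C6. C6 is joined to C9, and C9 bears F8, one hydrogen and a phenyl ring with a fluorine in the meta position. The bond Si3-F8 forms, while Si3-C6 and C9-F8 break. C6-C9 rises to a double bond. One product, `C[SiH2:3][F:8]`, keeps the methyl group and the two hydrogens on Si3 and has F8 as its new neighbour there. The other, `[CH2:6]=[CH:9]c1cccc(F)c1`, is an alkene that keeps the ring on C9. The ring fluorine takes part in none of the drawn changes.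

The step drawn here, read from left to right, is a four-centre beta-elimination of a 2-substituted ethylsilane.

What would somebody reason from these structures alone? The forecaster pictured a cyclic transition state built from Si3, C6, C9 and F8. It reasoned that silicon would take up the fluorine while the bond from silicon to C6 was still partly intact. It thought that the departure of fluorine would leave positive charge developing on C9, and that the aryl ring and the silicon on the adjacent carbon would both stabilise that charge. It expected the meta fluorine to counteract this help only slightly.

From there the forecaster argued toward the geometry. It expected the carbon-fluorine bond to be well stretched at the saddle point. The silicon-carbon bond should be lengthened only modestly. The forecaster expected the strong new silicon-fluorine bond to make the whole step release energy. It judged that the transition state should be central, with one bond far along, the other not, and the net change exothermic. It reasoned that the help from the ring and from silicon should lower the barrier of this neutral shift of fluorine.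

Does a saddle point of this kind exist? The calculation locates one, with a single imaginary frequency of 439i cm-1.

How far does the bond from silicon to C6 stretch? The optimised structures have Si3-C6 at 1.91 Å at the reactant end of the path and Si3-C6 at 2.08 Å at the transition state. The forecast of 2.05 Å for Si3-C6 was 0.03 Å too short, which counts as a hit.

What of the bond that fluorine leaves? Here the computed geometries show C9-F8 at 1.39 Å at the reactant end of the path and C9-F8 at 1.94 Å at the transition state. The forecast of 1.95 Å for C9-F8 was 0.01 Å too long, which counts as a hit.

And the new bond at silicon? The path passes through Si3-F8 at 1.90 Å on its way to Si3-F8 at 1.64 Å at the product end of the path.

How far has each bond come at the saddle point? For this question, the charges are IAO charges and the bond orders are of Wiberg's kind, in the IAO basis, at B3LYP-D3(BJ)/def2-SVP. The three bonds named in the drawing stand as Si3-F8 with a bond order of 0.33 at the transition state, Si3-C6 with a bond order of 0.56 and C9-F8 with a bond order of 0.28. The link between the two carbons appears as C6-C9 with a bond order of 1.29. Si3-F8 has covered 48% of the way to its product bond order. Si3-C6 has covered 38% of the way to its product bond order. C9-F8 has covered 67% of the way to its product bond order. On average the three forming and breaking bonds stand at 51% of their change in bond order. The blind forecast that the transition state would be central holds: the transition state is central.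

How do the bonds move along the way? Along the path the bonds change in one stage, with a synchronicity of 0.84 at the transition state. Along the path Si3-C6 lags behind C9-F8. In the motion over the saddle point itself, C9-F8 makes up 60% of the stretching of the three forming and breaking bonds in the imaginary mode.

What remains is the energy. Energies are given in free energy (harmonic, 1 M) at ωB97M-V/def2-TZVP//B3LYP-D3(BJ)/def2-SVP in the gas phase and a barrier is counted from the minimum at the reactant end of the path, unless something else is named. The step as a whole comes to a reaction energy of -24.0 kcal/mol in free energy (harmonic, 1 M) between the minima at the two ends of the path at ωB97M-V/def2-TZVP//B3LYP-D3(BJ)/def2-SVP in the gas phase. On the way there the molecule has to cross a barrier that comes to 29.8 kcal/mol in free energy (harmonic, 1 M) above the minimum at the reactant end of the path at ωB97M-V/def2-TZVP//B3LYP-D3(BJ)/def2-SVP in the gas phase. The blind forecast of 30.0 kcal/mol for the barrier in free energy (harmonic, 1 M) above the minimum at the reactant end of the path at ωB97M-V/def2-TZVP//B3LYP-D3(BJ)/def2-SVP in the gas phase was 0.2 kcal/mol too high, which counts as a hit.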